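`CC(C)(c1cccc(Cl)c1)[C:4]#[CH:9].C[S:8][OH:5]>>CC(C)(c1cccc(Cl)c1)[C:4](=[CH2:9])[S@@:8](C)=[O:5]`

`CC(C)(c1ncco1)[C:4]#[CH:9].C[S:8][OH:5]>>CC(C)(c1ncco1)[C:4](=[CH2:9])[S@:8](C)=[O:5]`

As drawn, from left to right, either reaction is a syn addition of a sulfenic acid to an alkyne over five centres, giving the vinyl sulfoxide.

The 3-chlorophenyl member and the oxazol-2-yl member share their reacting core: a terminal alkyne meets methanesulfenic acid, a small molecule with a methyl group and a hydroxyl oxygen on the same sulfur. In each alkyne the triple bond runs between C4, the inner carbon, and C9, the end carbon that carries a hydrogen. C4 is attached to a quaternary carbon with two methyl groups. In the acid, S8 bears O5, and O5 bears H5. Two bonds form: C9-H5 and C4-S8. One breaks: O5-H5. O5 stays on S8. The one group changed is the ring on the quaternary carbon. In the 3-chlorophenyl member it is a benzene ring with chlorine meta to the point of attachment; in the oxazol-2-yl member it is a five-membered ring holding one oxygen and one nitrogen, joined through the carbon between them. That ring is on no reacting atom and next to none: the quaternary carbon stands next to C4, and the ring lies one atom beyond. In the products, C9 is a terminal methylene, and C4 carries the quaternary carbon and the sulfur, which keeps its methyl group.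

A gap is called only where it is larger than 1.0 kcal/mol; every barrier below is an electronic energy at B3LYP-D3(BJ)/def2-SVP; no structure is optimised anew in the solvent model: the geometries are the gas-phase ones; the two barriers have one kind of zero: the separated molecules. The barriers in the gas phase are 3.2 kcal/mol for the 3-chlorophenyl member and 4.2 kcal/mol for the oxazol-2-yl member: the two lie 1.0 kcal/mol apart, too close to call. In a conductor-like polarizable continuum model of toluene the barrier is 5.1 kcal/mol for the 3-chlorophenyl member and 6.2 kcal/mol for the oxazol-2-yl member; the gap is 1.1 kcal/mol, and the lower barrier is the 3-chlorophenyl member's. The 3-chlorophenyl member's barrier moves by +1.9 kcal/mol from the gas phase to the conductor-like model of toluene, the oxazol-2-yl member's by +2.0 kcal/mol: the gap (the oxazol-2-yl member's barrier less the 3-chlorophenyl member's) goes from +1.0 kcal/mol to +1.1 kcal/mol and so moves by 0.1 kcal/mol. Over 212 counted pairs, made of 169 reactions of this class, 1.7 kcal/mol is the median size of a barrier's move and 0.2 kcal/mol that of a gap's; eight of ten gaps move by 0.4 kcal/mol or less; 99 of the pairs have a gap that is called in the gas phase: in the conductor-like model of toluene the order is kept in 94 of these, turned round in none and too close to call in 5; this pair is one of those counted. With a further pair of the class in view, carry the gap over from the gas phase to the conductor-like model of toluene unchanged and allow 0.4 kcal/mol, which covers eight cases of ten; against a gap's 0.2 kcal/mol, a barrier's own median move is 1.7 kcal/mol: twice as much or more; what is counted is how the change of medium carries through a pair, not the error of the continuum model. With 0.1 kcal/mol, the move of this pair's gap lies within the 0.4 kcal/mol that eight of ten keep; and an order that cannot be called in the gas phase is called in the conductor-like model of toluene: the lower barrier is the 3-chlorophenyl member's.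

How often such an estimate holds was counted on some computed cases of the class; for further cases it may hold less often.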